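Take `COC[C@@H:4]([CH:7]=[CH2:8])[N+:1](C)(C)[O-:6]>>COC/[CH:4]=[CH:7]/[CH2:8][O:6][N:1](C)C`: C8-O6 has to be made and C4-N1 has to be broken. As drawn, from left to right, this step is a [2,3]-Meisenheimer rearrangement of an allylic amine oxide. On the left stands `[CH2:8]=[CH:7][C@H:4](COC)[N+:1](C)(C)[O-:6]`, an amine oxide with a formal positive charge on N1 and a formal negative charge on O6, the atom that ends up bonded to C8. N1 holds C4, through the bond that breaks, and two methyl groups. C4 is a stereocentre as drawn, and it bears a methoxymethyl arm and a vinyl group made of C7 and C8. C8 is the open end of that vinyl group, a terminal methylene carbon with nothing on it but two hydrogens. On the right stands `COC/[CH:4]=[CH:7]/[CH2:8][O:6][N:1](C)C`, a single neutral open-chain molecule, an isomer of the amine oxide. C8-O6 is the new bond, and O6 now links the methylene carbon C8 to N1, with no formal charge on N1 or O6. C4-N1 is gone, and C4 is a stereocentre no more. C7-C4 rises to a double bond, drawn trans, with the methoxymethyl arm on C4 and the C8 methylene on C7. C8-C7 drops to a single bond. Everything here is at B3LYP-D3(BJ)/def2-SVP in the gas phase, the geometries and harmonic frequencies too; each reaction energy is the difference between the reactant and the product, each at its lowest located minimum: what the product side has, less what the reactant side has; in this class one molecule becomes another; each species counts as an ideal gas at 1 atm, 298.15 K; what is called the entropy term is minus the temperature times the change of entropy: plus where entropy is lost, minus where it is gained. A correction of -2.7 kcal/mol leads from this step's reaction energy of -13.3 kcal/mol in electronic energy to -16.0 kcal/mol in free energy. This correction is made of -0.3 kcal/mol in zero-point energy and thermal enthalpy and -2.4 kcal/mol in the entropy term. Whatever the class, over 17,607 computed steps in which one molecule becomes another, the largest with 26 non-hydrogen atoms, the corrections have their median at +0.1 kcal/mol; -1.6 kcal/mol to +3.1 kcal/mol holds four in five; for any such step of a class not counted here the rule by the count of molecules lets the electronic reaction energy stand as the estimate; margin 3.0 kcal/mol. Narrowed to this class (91 counted steps) the median correction is -1.8 kcal/mol and four in five fall between -2.5 kcal/mol and -1.0 kcal/mol; this step's own correction lies under that range. The class's own rule puts the reaction energy in free energy of a further step of the class at its electronic reaction energy less 1.8 kcal/mol, margin 0.8 kcal/mol (how far that range reaches from its median: at least four in five of the counted steps stay within that margin); it is the correction's spread that the margin measures: how accurate the reaction energy is at this level is another matter. This step by the count of molecules: -13.3 kcal/mol unchanged, against -16.0 kcal/mol from the calculation, a gap of 2.7 kcal/mol, inside the count's margin of 3.0 kcal/mol. With the class's median instead, -13.3 kcal/mol less 1.8 kcal/mol makes -15.1 kcal/mol, 0.9 kcal/mol away from the computed -16.0 kcal/mol, outside the class's margin of 0.8 kcal/mol; the nearer estimate is the class's.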